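`COc1cccc([C:4]2=[C:8](C)[CH2:5]S[CH2:9]2)c1>>COc1cccc(-[c:4]2[c:8](C)[cH:5]s[cH:9]2)c1.[H][H]`

`COC(=O)O[C:4]1=[C:8](C)[CH2:5]S[CH2:9]1>>COC(=O)O[c:4]1[c:8](C)[cH:5]s[cH:9]1.[H][H]`

Read from left to right, both reactions drawn here are of one class: each is a loss of dihydrogen from a five-membered ring (a 1,4-elimination across the ring).

Common to the 3-methoxyphenyl member and the methoxycarbonyloxy member is a five-membered ring of four carbon atoms and one sulfur atom, a dihydrothiophene. The sulfur atom joins the two methylene carbons C9 and C5, and the ring double bond C8-C4 lies opposite it. C8 carries a methyl group. In both reactions the C9-H9 bond and the H5-C5 bond break and H5-H9 forms, so one hydrogen leaves each of the two carbons bonded to sulfur. Within the ring, C8-C4 drops to a single bond, and C5-C8 and C4-C9 each rise to a double bond.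

The one group that differs stands on C4. In the 3-methoxyphenyl member C4 carries a benzene ring through one of its carbons, with a methoxy group meta to that link. In the methoxycarbonyloxy member C4 carries an oxygen atom, which leads on to a carbonyl carbon bearing a methoxy group. C4 bears no reacting hydrogen. It is bonded directly to C9 and lies two bonds from C5. Each reaction gives dihydrogen and a thiophene with the methyl group on C8 and the varied group on the neighbouring C4.

Electronic energy and the level B3LYP-D3(BJ)/def2-SVP apply to every barrier here; no structure is optimised anew in the solvent model: the geometries are the gas-phase ones; the two barriers have the same kind of zero: the reactant at its lowest located minimum; which barrier is the lower is said only for gaps over 1.0 kcal/mol. In the gas phase one finds a barrier of 59.6 kcal/mol for the 3-methoxyphenyl member and of 61.9 kcal/mol for the methoxycarbonyloxy member; the gap is 2.3 kcal/mol, and the lower barrier is the 3-methoxyphenyl member's. For the 3-methoxyphenyl member the barrier in a conductor-like polarizable continuum model of acetonitrile is 59.9 kcal/mol, for the methoxycarbonyloxy member it is 62.8 kcal/mol; between the two lies a gap of 2.9 kcal/mol, the 3-methoxyphenyl member being the lower. Between the gas phase and the conductor-like model of acetonitrile the two barriers move by +0.3 kcal/mol (the 3-methoxyphenyl member) and +0.9 kcal/mol (the methoxycarbonyloxy member); the methoxycarbonyloxy member's barrier less the 3-methoxyphenyl member's makes a gap of +2.3 kcal/mol before the change and of +2.9 kcal/mol after, a move of 0.6 kcal/mol. Over 247 counted pairs, made of 215 reactions of this class, a gap moves by 0.1 kcal/mol in the median where a barrier moves by 0.5 kcal/mol (sizes alone), and by 0.3 kcal/mol or less in eight pairs of ten; of the 74 pairs with a called gap in the gas phase the order is the same in the conductor-like model of acetonitrile for 66, the other way round for none and too close to call for 8; this pair is one of those counted. For a further pair of this class, what the gap is in the gas phase serves as the estimate in the conductor-like model of acetonitrile, and eight of ten stay within 0.3 kcal/mol of that; a barrier by itself moves by 0.5 kcal/mol in the median, at least twice as far as a gap (0.1 kcal/mol); the 0.3 kcal/mol comes from the spread of the gaps' moves and says nothing of the error of the continuum model. This pair's gap moves by 0.6 kcal/mol, beyond the allowance of 0.3 kcal/mol; the 3-methoxyphenyl member has the lower barrier in the gas phase and in the conductor-like model of acetonitrile alike: the order holds.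

How often such an estimate holds was counted on some computed cases of the class; for further cases it may hold less often.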